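`C[n:9]1[n:3][n:2][c:8](-c2ccc(Cl)cc2)[n:6]1>>C[N-:9][N+:6]#[C:8]c1ccc(Cl)cc1.[N:3]#[N:2]`

`C[n:9]1[n:3][n:2][c:8](C(F)(F)F)[n:6]1>>C[N-:9][N+:6]#[C:8]C(F)(F)F.[N:3]#[N:2]`

One class holds both reactions shown: taken from left to right as drawn, either one is a loss of dinitrogen from a 2-substituted tetrazole to a nitrile imine.

The 4-chlorophenyl member and the trifluoromethyl member both have one molecule on the left-hand side, a five-membered ring of four nitrogens and one carbon, with a methyl group on one of the nitrogens. Read round the ring, the atoms are N9, which carries the methyl group, then N3, N2, C8 and N6, and N6 is bonded back to N9. Both right-hand sides hold two molecules. One is dinitrogen, made of N3 and N2. The other is an open chain: the methyl group on N9, then N6, then C8, with a negative charge drawn on N9 and a positive charge on N6. The ring bonds C8-N2 and N9-N3 are gone in both reactions. The right-hand side has two triple bonds that the left-hand side lacks: N3-N2 and C8-N6. No pair of atoms is joined on the right that was not joined on the left. The one group that is changed is the group on C8: a 4-chlorophenyl ring in the 4-chlorophenyl member, a trifluoromethyl group in the trifluoromethyl member. On each side it sits directly on C8, an atom whose bonds change, which on the left stands between N2 and N6 in the ring and on the right ends the chain.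

Neither the kind of energy nor the level changes: each number is an electronic reaction energy at B3LYP-D3(BJ)/def2-SVP; lower means further towards the negative; at 1.0 kcal/mol or less apart, two reaction energies are too close to call; either member's reaction energy is a difference between the separate, relaxed molecules of the two sides: right-hand side less left-hand side; the four numbers rest on the structures optimised in the gas phase.

In the gas phase the 4-chlorophenyl member shows a reaction energy of 28.4 kcal/mol, the trifluoromethyl member one of 26.4 kcal/mol, so that the trifluoromethyl member lies 2.0 kcal/mol lower.

The reaction energies in a conductor-like polarizable continuum model of acetonitrile are 30.5 kcal/mol (the 4-chlorophenyl member) and 29.3 kcal/mol (the trifluoromethyl member), so that the trifluoromethyl member lies 1.2 kcal/mol lower.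

The difference, the trifluoromethyl member's reaction energy less the 4-chlorophenyl member's, is what a formal exchange would cost or give: the trifluoromethyl member's reaction forwards together with the 4-chlorophenyl member's backwards.

On going from the gas phase to the conductor-like model of acetonitrile the reaction energy of the 4-chlorophenyl member shifts by +2.1 kcal/mol, the one of the trifluoromethyl member by +2.9 kcal/mol; the difference between the two changes by 0.8 kcal/mol, from -2.0 kcal/mol to -1.2 kcal/mol.

In this class, where 46 pairs of 46 reactions are counted, by size, reaction energies shift by 2.2 kcal/mol in the median and differences change by 0.6 kcal/mol; eight in ten differences change by no more than 1.6 kcal/mol; for the 29 pairs that can be ranked in the gas phase, the ranking in the conductor-like model of acetonitrile is the same in 23, reversed in none and too close to call in 6; this pair is part of that count.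

For one more pair from the class, the difference in the conductor-like model of acetonitrile can be put equal to the one in the gas phase, a rule that is off by 1.6 kcal/mol or less eight times out of ten; the ranking is kept in 23 of 29 ranked pairs; one reaction energy alone shifts by 2.2 kcal/mol in the median, at least double the 0.6 kcal/mol of a difference; whether the continuum model is right in itself, these counts do not say.

The rule, applied to this pair, misses by 0.8 kcal/mol, within the 1.6 kcal/mol allowed; and the trifluoromethyl member keeps the lower reaction energy from the gas phase to the conductor-like model of acetonitrile.

How often such an estimate holds was counted on some computed cases of the class; for further cases it may hold less often.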